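When `CCN=[N+]=[N-]` meets `C#Cc1cccc([N+](=O)[O-])c1`, which nitrogen ends up on the alkyne carbon that carries the aryl ring?

Start with the labelled molecules, `CC[N:4]=[N+:7]=[N-:6]` and `O=[N+]([O-])c1cccc([C:9]#[CH:1])c1`. The azide is a chain of three nitrogens: N4 carries the ethyl group, N7 in the middle carries the formal plus charge, and N6 at the end carries the formal minus charge. The alkyne has two different ends: C1 carries a hydrogen, and C9 carries the benzene ring, with a nitro group meta to it. I call C9 the substituted carbon, N4 the substituted nitrogen and N6 the terminal nitrogen. That gives a fork with two branches, and each path is named for where C9 lands.

The substituted carbon at terminal nitrogen path is drawn as `CC[N:4]=[N+:7]=[N-:6].O=[N+]([O-])c1cccc([C:9]#[CH:1])c1>>CC[n:4]1[n:7][n:6][c:9](-c2cccc([N+](=O)[O-])c2)[cH:1]1`. Here N4-C1 and N6-C9 form, and C1 ends up between N4 and C9 in the new ring, with the ethyl group and the aryl ring on atoms that are not neighbours. The substituted carbon at substituted nitrogen path is drawn as `CC[N:4]=[N+:7]=[N-:6].O=[N+]([O-])c1cccc([C:9]#[CH:1])c1>>CC[n:4]1[n:7][n:6][cH:1][c:9]1-c1cccc([N+](=O)[O-])c1`. Here N4-C9 and N6-C1 form, and the ethyl group and the aryl ring stand on neighbouring ring atoms. Each way, two bonds form and a five-membered ring closes, made of the three nitrogens and the two alkyne carbons.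

I have three questions before I plan anything. How far have the two new bonds come at each transition state? How high is each barrier? And how do the two products compare in energy?

One word on terms: by bond order is meant the Wiberg bond order in the IAO basis, at B3LYP-D3(BJ)/def2-SVP. On each path the reacting atoms form a ring of five atoms at the transition state.

Take the substituted carbon at terminal nitrogen path. The optimised structure has N4-C1 at 2.12 Å and N6-C9 at 2.28 Å at the transition state of the substituted carbon at terminal nitrogen path. Does one of these bonds run ahead of the other? At the transition state of the substituted carbon at terminal nitrogen path, N4-C1 and N6-C9 are about equally far along.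

Now the substituted carbon at substituted nitrogen path, where the two molecules are joined the other way round. Here the calculation finds N4-C9 at 2.22 Å and N6-C1 at 2.13 Å at the transition state of the substituted carbon at substituted nitrogen path. Does one bond run ahead in this pair? N6-C1 and N4-C9 are about equally far along at the transition state of the substituted carbon at substituted nitrogen path. And where along the way do these two structures stand? The transition state is early in both paths.

Now for the heights. Both paths start from the same pair of molecules. Unless the sentence names something else, read every energy as electronic energy at ωB97M-V/def2-TZVP on geometries from B3LYP-D3(BJ)/def2-SVP in the gas phase and every barrier as measured from the separated molecules. In the calculation, from the substituted carbon at substituted nitrogen path to the substituted carbon at terminal nitrogen path the barrier in electronic energy above the separated molecules at ωB97M-V/def2-TZVP//B3LYP-D3(BJ)/def2-SVP in the gas phase goes up by 1.2 kcal/mol, from 17.8 kcal/mol to 19.0 kcal/mol. On that gap, the substituted carbon at substituted nitrogen path is favoured over the substituted carbon at terminal nitrogen path, of the paths computed.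

What sets the two transition states apart? Set side by side, the two paths are about the same in the mean share of their change in bond order that the two forming bonds have made and the synchronicity, all at the transition state. What I can still read off the drawings is which carbon meets which nitrogen.

Then the products, built from the same atoms, with the ethyl group and the aryl ring placed differently. How do they compare? The reaction energy in electronic energy between the separate, relaxed molecules of the two sides at ωB97M-V/def2-TZVP//B3LYP-D3(BJ)/def2-SVP in the gas phase on the substituted carbon at substituted nitrogen path, -74.6 kcal/mol, is higher than that on the substituted carbon at terminal nitrogen path, -77.6 kcal/mol.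

The geometries come with barriers of their own: the barrier in electronic energy above the separated molecules at B3LYP-D3(BJ)/def2-SVP in the gas phase on the substituted carbon at terminal nitrogen path, 13.6 kcal/mol, is higher than that on the substituted carbon at substituted nitrogen path, 12.3 kcal/mol.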